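`c1ccc([C:5]2=[C:2](c3ncco3)[CH2:9][C:8](=[O:1])[CH2:3]2)cc1`

C3-C8 and C9-C8 are the two bonds that have to break, and the step that asks for this is the following: `c1ccc([C:5]2=[C:2](c3ncco3)[CH2:9][C:8](=[O:1])[CH2:3]2)cc1>>[O+:1]#[C-:8].c1ccc([C:5](=[CH2:3])[C:2](c2ncco2)=[CH2:9])cc1`. The reactant `[O:1]=[C:8]1[CH2:3][C:5](c2ccccc2)=[C:2](c2ncco2)[CH2:9]1` is a ring of five atoms that carries a carbonyl group, a phenyl group and an oxazole ring. C8 holds O1 and is joined to the two methylene carbons, C3 and C9; the phenyl group stands on C5 and the oxazole ring on C2. In the same step C3-C5 rises to a double bond, C2-C9 rises to a double bond and C5-C2 drops to a single bond, which gives `C=C(C(=C)c1ncco1)c1ccccc1`. C8-O1 becomes the triple bond of `[C-]#[O+]`.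

The step drawn here, read from left to right, is a cheletropic loss of carbon monoxide from a cyclic ketone to a diene.

What has to be known before anyone can speak of the barrier of this step? How high does the saddle point stand, counted from where, in which kind of energy, and with which functional? Does one number serve, or do several correct numbers describe the same saddle point?

The conventions come first: the level is ωB97M-V/def2-TZVP//B3LYP-D3(BJ)/def2-SVP in the gas phase and the energies are given in electronic energy, unless something else is named; a barrier is counted from the reactant at its lowest located minimum. On that footing the calculation finds a barrier of 57.4 kcal/mol in electronic energy above the reactant at its lowest located minimum at ωB97M-V/def2-TZVP//B3LYP-D3(BJ)/def2-SVP in the gas phase.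

Is that the whole answer? Bare electronic energy leaves the vibrations of the nuclei out of account. Take zero-point energy into account and the saddle point stands at a barrier of 54.9 kcal/mol in electronic energy with zero-point energy above the reactant at its lowest located minimum at ωB97M-V/def2-TZVP//B3LYP-D3(BJ)/def2-SVP in the gas phase. What of the thermal terms? In enthalpy the step shows a barrier of 55.3 kcal/mol in enthalpy above the reactant at its lowest located minimum at ωB97M-V/def2-TZVP//B3LYP-D3(BJ)/def2-SVP in the gas phase. Free energy with every mode treated harmonically comes to a barrier of 54.4 kcal/mol in free energy (harmonic, 1 atm) above the reactant at its lowest located minimum at ωB97M-V/def2-TZVP//B3LYP-D3(BJ)/def2-SVP in the gas phase.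

How much hangs on the treatment of the low modes? Handled after Grimme, they bring the step to a barrier of 54.7 kcal/mol in free energy (low modes after Grimme, 1 atm) above the reactant at its lowest located minimum at ωB97M-V/def2-TZVP//B3LYP-D3(BJ)/def2-SVP in the gas phase.

A standard state fixes the concentration at which every dissolved species is counted, and a free energy refers to that stated reference. Does the choice of reference matter for this step? With the other standard state, the two treatments stand at a barrier of 54.4 kcal/mol in free energy (harmonic, 1 M) above the reactant at its lowest located minimum at ωB97M-V/def2-TZVP//B3LYP-D3(BJ)/def2-SVP in the gas phase and a barrier of 54.7 kcal/mol in free energy (low modes after Grimme, 1 M) above the reactant at its lowest located minimum at ωB97M-V/def2-TZVP//B3LYP-D3(BJ)/def2-SVP in the gas phase.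

One question remains: what happens to the electronic barrier when the geometries stay fixed and the level of the energy is exchanged? On the geometries optimised at B3LYP-D3(BJ)/def2-SVP, the saddle point's and those of the minima on both sides, the barrier in electronic energy above the reactant at its lowest located minimum in the gas phase comes to 56.8 kcal/mol at B3LYP-D3(BJ)/def2-SVP, 55.3 kcal/mol at M06-2X/6-311+G(d,p), 55.7 kcal/mol at M06-2X/def2-TZVP, 60.9 kcal/mol at ωB97X-D/6-311+G(d,p) and 57.4 kcal/mol at ωB97M-V/def2-TZVP. Each of these can also be read against the level of the geometries. Taking the first comparison, going from B3LYP-D3(BJ)/def2-SVP to M06-2X/6-311+G(d,p)//B3LYP-D3(BJ)/def2-SVP, in electronic energy in the gas phase, lowers the barrier, counted from the reactant at its lowest located minimum, by 1.5 kcal/mol. Next, going from B3LYP-D3(BJ)/def2-SVP to M06-2X/def2-TZVP//B3LYP-D3(BJ)/def2-SVP, in electronic energy in the gas phase, lowers the barrier, counted from the reactant at its lowest located minimum, by 1.1 kcal/mol. Then, going from B3LYP-D3(BJ)/def2-SVP to ωB97X-D/6-311+G(d,p)//B3LYP-D3(BJ)/def2-SVP, in electronic energy in the gas phase, raises the barrier, counted from the reactant at its lowest located minimum, by 4.1 kcal/mol.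

Where does the step lead? The path ends with a reaction energy of 24.8 kcal/mol in electronic energy between the minima at the two ends of the path at ωB97M-V/def2-TZVP//B3LYP-D3(BJ)/def2-SVP in the gas phase. The same path shows a reaction energy of 30.5 kcal/mol in electronic energy between the minima at the two ends of the path at B3LYP-D3(BJ)/def2-SVP in the gas phase.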